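The bonds that have to be broken in `O=[C:5]1[CH2:6]/[C:4](=C\OC(F)(F)F)[O:7]1>>O=[C:5]=[CH2:6].FC(F)(F)OC=[C:4]=[O:7]` are C6-C4 and C5-O7, which lie opposite each other in the ring, and no bond between atoms previously apart has to be made. The reactant is a lactone with a four-membered ring and carries an exocyclic carbon-carbon double bond. In that ring C5 is the carbonyl carbon, C6 is a methylene carbon bearing two hydrogens, and O7 is the ring oxygen, bonded to C5 and to C4. C4 bears no hydrogen; its double bond runs out of the ring to a carbon that carries one hydrogen and a trifluoromethoxy group. The two fragments that separate are ketenes. C6-C5 rises to a double bond, which leaves C5 as the central carbon of the parent ketene, with C6 as its methylene end. O7-C4 rises to a double bond, and C4 is now the central carbon of the second ketene, whose outer carbon bears the trifluoromethoxy group. For this reaction's class there is a card (a summary in numbers, counted over reactions of one class), made from 54 reactions that we computed ourselves; as drawn, each is a [2+2] cycloreversion of a 4-alkylidene beta-lactone to two ketenes; without exception they start from a beta-lactone with no group at position 3 and an exocyclic double bond at position 4 whose outer carbon bears either one group or methyl and a second group, a 4-isopropylidene beta-lactone with one group at position 3, or a 4-methylene beta-lactone with methyl and a second group at position 3. The level is ωB97M-V/def2-TZVP//B3LYP-D3(BJ)/def2-SVP in the gas phase, the energies are electronic, and a barrier counts from the minimum at the reactant end of the path. From 45.1 kcal/mol to 54.1 kcal/mol run the middle eight tenths of the card's barriers; the median of all is 49.7 kcal/mol. With each member left out in turn, the median of the others misses its barrier by 2.6 kcal/mol on the mean and comes within two kcal/mol for 52% of them. For this reaction the estimate, the median of the other members, is 49.7 kcal/mol. Computed for this reaction itself, the barrier is 44.6 kcal/mol. Against the card's middle eight tenths this barrier lies under the span's lower end. 5.1 kcal/mol too high: so the estimate came out, a miss larger than the card's mean error of 2.6 kcal/mol. At the saddle point, for C6-C4 the card's middle eight tenths run from 1.61 Å to 1.77 Å, the card's estimate is 1.65 Å, the calculated length 1.63 Å; for C5-O7 the card's middle eight tenths run from 2.32 Å to 2.46 Å, the card's estimate is 2.42 Å, the calculated length 2.39 Å.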